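`FC(F)(F)[C:1]#[N+:9][O-:8].C/[CH:3]=[N:7]/c1ccc(F)cc1`

A trifluoromethyl group sits on C1 of the nitrile oxide, while the imine carries a methyl group and a hydrogen on C3 and a para-fluorophenyl group on N7. The reaction as drawn is `FC(F)(F)[C:1]#[N+:9][O-:8].C/[CH:3]=[N:7]/c1ccc(F)cc1>>C[C@H:3]1[O:8][N:9]=[C:1](C(F)(F)F)[N:7]1c1ccc(F)cc1`. As drawn, from left to right, this step is a 1,3-dipolar cycloaddition of a nitrile oxide to an imine. The left side holds two separate molecules. The nitrile oxide `FC(F)(F)[C:1]#[N+:9][O-:8]` is an open chain of C1, N9 and O8, drawn with a triple bond C1-N9, a formal positive charge on N9 and a formal negative charge on O8. The imine `C/[CH:3]=[N:7]/c1ccc(F)cc1` has a double bond N7-C3. The right side holds one neutral molecule, `C[C@H:3]1[O:8][N:9]=[C:1](C(F)(F)F)[N:7]1c1ccc(F)cc1`, with a ring of five atoms in the order C1, N7, C3, O8, N9. Two bonds form: C1-N7 joins the nitrile oxide's carbon to the imine's nitrogen, and O8-C3 joins its oxygen to the imine's carbon. No bond between two atoms is lost altogether. N7-C3 drops to a single bond, and C1-N9 is drawn as a double bond on the product side. The two formal charges of the nitrile oxide are absent from the product as drawn. In the ring, N7 bears the para-fluorophenyl group between C1, which bears the trifluoromethyl group, and C3, which bears the methyl group. C3 is a stereocentre, and the product is drawn as a single enantiomer. Both reaction energies are taken between the separate, relaxed molecules of the two sides, the reactant side's energy being taken off the product side's; throughout this class two molecules become one; the level is B3LYP-D3(BJ)/def2-SVP in the gas phase, for geometries and harmonic frequencies too. The correction of this step is +3.8 kcal/mol: its reaction energy is -42.8 kcal/mol in electronic energy and -39.0 kcal/mol with zero-point energy. The correction is a change in zero-point energy, the energy that every vibration keeps even at absolute zero: where two molecules join, part of their translation and rotation turns into new vibrations, which add to the product side's zero-point energy. Leaving the class aside and counting all 22,029 computed steps in which two molecules become one, none larger than 28 non-hydrogen atoms, the correction has a median of +4.5 kcal/mol, and four in five lie between +3.4 kcal/mol and +5.6 kcal/mol; for a step whose class is not counted, that gives: electronic reaction energy plus 4.5 kcal/mol, margin 1.1 kcal/mol. That margin comes from the classes counted, most of them cycloadditions, and holds less often outside them. Among 74 counted steps of this class the median correction is +4.1 kcal/mol; +3.5 kcal/mol to +5.0 kcal/mol holds four in five; the step told here stands inside that range. The reaction energy with zero-point energy of a further step of this class is estimated by its electronic reaction energy plus 4.1 kcal/mol, the margin being 0.9 kcal/mol, that range's farthest reach from its median; neither margin says how accurate a reaction energy is at this level: each measures the spread of the correction. Worked on this step, the rule by the count of molecules gives -38.3 kcal/mol; computed: -39.0 kcal/mol; 0.7 kcal/mol apart, inside the count's margin of 1.1 kcal/mol. The class's rule, worked likewise: -42.8 kcal/mol plus 4.1 kcal/mol gives -38.7 kcal/mol, 0.3 kcal/mol from the computed -39.0 kcal/mol, inside the class's margin of 0.9 kcal/mol; the nearer estimate is the class's.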